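The dipole `CC(=O)/[CH:4]=[N+:9](\C)[CH2-:1]` carries an acetyl group on C4 and a methyl group on N9, while its other end, C1, is a bare methylene. The alkene `C[CH:8]=[CH2:7]` has a terminal methylene at C7 and a methyl group on C8. In the second member the alkene is `COC[CH:8]=[CH2:7]`, with a methoxymethyl group on C8 and everything else unchanged. The reaction as drawn for the methyl member is `CC(=O)/[CH:4]=[N+:9](\C)[CH2-:1].C[CH:8]=[CH2:7]>>CC(=O)[C@@H:4]1[N:9](C)[CH2:1][CH2:7][C@H:8]1C`. Two bonds form, C4-C8 and C1-C7, and the double bonds C8-C7 and C4-N9 each drop to a single bond. The group that varies therefore sits directly on a reacting atom, on the carbon that gains a bond to the acetyl-bearing end of the dipole.

The forecaster reasoned that the acetyl group would leave the dipole electron-poor and that the alkene would act as the donor. A methyl group on C8 should be a slightly better donor than a methoxymethyl group, whose ether oxygen would withdraw through one carbon. On that count alone the methyl member would react a little more easily. The forecaster reasoned that the oxygen lone pairs would make a favorable electrostatic contact with positively polarized hydrogens around N9. It judged that this contact would outweigh the inductive penalty. The forecaster concluded that the methoxymethyl member would have the lower barrier.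

What follows is electronic energy at ωB97M-V/def2-TZVP on geometries from B3LYP-D3(BJ)/def2-SVP in the gas phase, with each barrier counted from the separated molecules, wherever nothing else is named. On the sign of the effect, the blind forecast that the methoxymethyl member would have the lower barrier holds: the barrier in electronic energy above the separated molecules at ωB97M-V/def2-TZVP//B3LYP-D3(BJ)/def2-SVP in the gas phase for the methyl member, 4.6 kcal/mol, is higher than that for the methoxymethyl member, 1.6 kcal/mol. Now the size of the gap. The blind forecast of 1.2 kcal/mol for the gap by which the methoxymethyl member would lie below the other, both barriers taken in electronic energy above the separated molecules at ωB97M-V/def2-TZVP//B3LYP-D3(BJ)/def2-SVP in the gas phase, came out 1.8 kcal/mol too small, which counts as a hit. From one member to the other, the barrier in electronic energy above the separated molecules at ωB97M-V/def2-TZVP//B3LYP-D3(BJ)/def2-SVP in the gas phase of the methoxymethyl member lies 3.0 kcal/mol below that of the methyl member.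

At the transition state the question concerns C4-C8, the new bond on the carbon that bears the group, and then C1-C7 at the methylene ends. Bond orders are Wiberg bond orders in the IAO basis, at B3LYP-D3(BJ)/def2-SVP. Set side by side, the two members are about the same in the mean share of their change in bond order that the two forming bonds have made, the share of its change in bond order that C4-C8 has made, the share of its change in bond order that C1-C7 has made and the synchronicity, all at the transition state. For the position along the path, the transition state is early in both members. Where the step ends, the reaction energy in electronic energy between the separate, relaxed molecules of the two sides at ωB97M-V/def2-TZVP//B3LYP-D3(BJ)/def2-SVP in the gas phase for the methoxymethyl member, -63.3 kcal/mol, is lower than that for the methyl member, -61.2 kcal/mol. A second pair of barriers bears on how far the effect hangs on the method: the barrier in electronic energy above the separated molecules at B3LYP-D3(BJ)/def2-SVP in the gas phase for the methyl member, 0.9 kcal/mol, is higher than that for the methoxymethyl member, -3.0 kcal/mol.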